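Exam question: how high is the barrier of this step at each of several levels of theory on one set of geometries, and how far does each value lie from the value at the level that produced those geometries?

In the reaction as drawn, `O=[C:7]=[C:5](Cl)Cl.CC(=O)[C:4]#[C:3]C(F)(F)F>>CC(=O)[C:4]1=[C:3](C(F)(F)F)[C:5](Cl)(Cl)[C:7]1=O`, C5 carries two chlorine atoms and C7 carries the doubly bonded oxygen, while C4 bears the acetyl group and C3 the trifluoromethyl group. C5-C3 forms and C7-C4 forms, so a four-membered ring closes in the product. C5-C7 drops to a single bond, and C4-C3, triple in the drawing of the reactant, is double in the product.

As drawn, from left to right, this step is a [2+2] cycloaddition of a ketene with an alkyne to a cyclobutenone.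

The saddle point and the minima on both sides were optimised at B3LYP-D3(BJ)/def2-SVP, and each other level is a single point on those geometries. Two questions are open. How high is the barrier at each level, and what separates each value from the reference?

The level is B3LYP-D3(BJ)/def2-SVP in the gas phase, the energies are given in electronic energy and a barrier is counted from the separated molecules, unless something else is named.

For the optimised saddle point, the calculation finds a barrier of 15.0 kcal/mol in electronic energy above the separated molecules at B3LYP-D3(BJ)/def2-SVP in the gas phase. The first single point yields a barrier of 21.8 kcal/mol in electronic energy above the separated molecules at B3LYP/6-31G(d)//B3LYP-D3(BJ)/def2-SVP in the gas phase. Turning to the next pair of levels, the computed value is a barrier of 12.7 kcal/mol in electronic energy above the separated molecules at PBE0-D3(BJ)/def2-SVP//B3LYP-D3(BJ)/def2-SVP in the gas phase. Its partner in that pair yields a barrier of 15.5 kcal/mol in electronic energy above the separated molecules at PBE0-D3(BJ)/def2-TZVP//B3LYP-D3(BJ)/def2-SVP in the gas phase. The last pair opens with a barrier of 22.9 kcal/mol in electronic energy above the separated molecules at ωB97M-V/def2-TZVP//B3LYP-D3(BJ)/def2-SVP in the gas phase. It closes with a barrier of 23.8 kcal/mol in electronic energy above the separated molecules at ωB97X-D/def2-TZVP//B3LYP-D3(BJ)/def2-SVP in the gas phase.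

Now the reaction energies, in the same sequence of levels. The calculation starts from a -58.1 kcal/mol reaction energy in electronic energy between the separate, relaxed molecules of the two sides at B3LYP-D3(BJ)/def2-SVP in the gas phase. The first single point yields a -51.5 kcal/mol reaction energy in electronic energy between the separate, relaxed molecules of the two sides at B3LYP/6-31G(d)//B3LYP-D3(BJ)/def2-SVP in the gas phase. The next pair of levels has a -66.7 kcal/mol reaction energy in electronic energy between the separate, relaxed molecules of the two sides at PBE0-D3(BJ)/def2-SVP//B3LYP-D3(BJ)/def2-SVP in the gas phase, and then a -59.0 kcal/mol reaction energy in electronic energy between the separate, relaxed molecules of the two sides at PBE0-D3(BJ)/def2-TZVP//B3LYP-D3(BJ)/def2-SVP in the gas phase. The last pair has a -55.6 kcal/mol reaction energy in electronic energy between the separate, relaxed molecules of the two sides at ωB97M-V/def2-TZVP//B3LYP-D3(BJ)/def2-SVP in the gas phase, and then a -54.5 kcal/mol reaction energy in electronic energy between the separate, relaxed molecules of the two sides at ωB97X-D/def2-TZVP//B3LYP-D3(BJ)/def2-SVP in the gas phase.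

What remains is the distance of each barrier from the reference, level by level. For the first single point, with B3LYP-D3(BJ)/def2-SVP as the reference, B3LYP/6-31G(d)//B3LYP-D3(BJ)/def2-SVP gives a barrier, counted from the separated molecules, that is 6.8 kcal/mol higher, in electronic energy in the gas phase. For the next, with B3LYP-D3(BJ)/def2-SVP as the reference, PBE0-D3(BJ)/def2-SVP//B3LYP-D3(BJ)/def2-SVP gives a barrier, counted from the separated molecules, that is 2.3 kcal/mol lower, in electronic energy in the gas phase. Its partner gives this result: with B3LYP-D3(BJ)/def2-SVP as the reference, PBE0-D3(BJ)/def2-TZVP//B3LYP-D3(BJ)/def2-SVP moves the barrier, counted from the separated molecules, by no more than 0.5 kcal/mol, in electronic energy in the gas phase: the two values count as about the same. In the last pair, with B3LYP-D3(BJ)/def2-SVP as the reference, ωB97M-V/def2-TZVP//B3LYP-D3(BJ)/def2-SVP gives a barrier, counted from the separated molecules, that is 7.9 kcal/mol higher, in electronic energy in the gas phase. Finally, with B3LYP-D3(BJ)/def2-SVP as the reference, ωB97X-D/def2-TZVP//B3LYP-D3(BJ)/def2-SVP gives a barrier, counted from the separated molecules, that is 8.8 kcal/mol higher, in electronic energy in the gas phase.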